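`C/[N:8]=[N+:5](\C)[N-:4]c1ccc(F)cc1.Cl[C:1]#[CH:9]>>C[N:8]1[N:5](C)[N:4](c2ccc(F)cc2)[CH:9]=[C:1]1Cl`

`C/[N:8]=[N+:5](\C)[N-:4]C(=O)C(F)(F)F.Cl[C:1]#[CH:9]>>C[N:8]1[N:5](C)[N:4](C(=O)C(F)(F)F)[CH:9]=[C:1]1Cl`

The pair shown is made of two reactions of a single class: from left to right as drawn, a 1,3-dipolar cycloaddition of an azimine to an alkyne each time.

The two structures differ in one group, the one on N4: a 4-fluorophenyl group in the 4-fluorophenyl member and a trifluoroacetyl group in the trifluoroacetyl member. The left-hand side of each reaction holds two molecules. One is the azimine, a chain of three nitrogen atoms in the order N8, N5, N4, with a methyl group on N8 and another on N5; N5 carries a formal positive charge and N4 a formal negative charge. The other is the alkyne, in which C1 bears the chlorine atom and C9 bears a hydrogen atom. The right-hand side of each reaction holds one molecule, a ring of five atoms in the order N8, N5, N4, C9, C1. Two bonds form, N8-C1 and N4-C9. N8-N5 drops to a single bond. C1-C9, a triple bond on the left-hand side, is a double bond on the right-hand side. The formal charges on N5 and N4 are gone. The changed group is bonded directly to N4, an atom that gains a bond: on the left-hand side N4 is the negatively charged end of the chain, and on the right-hand side it is the ring atom between N5 and C9. In the 4-fluorophenyl member, a benzene ring carbon is joined to N4, and the fluorine atom stands on the ring carbon opposite it. In the trifluoroacetyl member, the carbonyl carbon is joined to N4, and the three fluorine atoms stand on the carbon next to it.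

For both members the reaction energy is taken between the separate, relaxed molecules of the two sides, right-hand side less left-hand side; neither the kind of energy nor the level changes: each number is an electronic reaction energy at B3LYP-D3(BJ)/def2-SVP; the structures of reactants and products were optimised once, in the gas phase, and both media use them; lower means further towards the negative; at 1.0 kcal/mol or less apart, two reaction energies are too close to call.

In the gas phase the reaction energy of the 4-fluorophenyl member is -60.3 kcal/mol and that of the trifluoroacetyl member -69.6 kcal/mol: a difference of 9.3 kcal/mol, and the trifluoroacetyl member lies lower.

The reaction energies in a conductor-like polarizable continuum model of acetonitrile are -56.3 kcal/mol (the 4-fluorophenyl member) and -60.8 kcal/mol (the trifluoroacetyl member): a difference of 4.5 kcal/mol, and the trifluoroacetyl member lies lower.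

The trifluoroacetyl member's reaction energy less the 4-fluorophenyl member's equals the energy of an exchange on paper, in which the trifluoroacetyl member's reaction runs forwards and the 4-fluorophenyl member's backwards.

The step from the gas phase to the conductor-like model of acetonitrile changes the reaction energy of the 4-fluorophenyl member by +4.0 kcal/mol and that of the trifluoroacetyl member by +8.8 kcal/mol; the difference reads -9.3 kcal/mol in the gas phase and -4.5 kcal/mol in the conductor-like model of acetonitrile and so changes by 4.8 kcal/mol.

In this class, where 570 pairs of 377 reactions are counted, the median shift of a reaction energy is 6.7 kcal/mol in size, the median change of a difference 1.4 kcal/mol; eight in ten differences change by 3.1 kcal/mol or less; of 447 pairs with a lower member in the gas phase, that member is still the lower in the conductor-like model of acetonitrile in 399, the other one in 4, and the call is too close in 44; this pair was itself counted.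

If a further pair from the class is to be judged, no correction is applied: the difference in the gas phase is taken over in the conductor-like model of acetonitrile, and eight times out of ten that misses by 3.1 kcal/mol or less; of the 447 ranked pairs the ranking survives in 399; one reaction energy alone shifts by 6.7 kcal/mol in the median, at least double the 1.4 kcal/mol of a difference; the counts compare one setting with the other and give no verdict on the continuum model.

Held against that rule, this pair's difference changes by 4.8 kcal/mol, outside the rule's 3.1 kcal/mol; the trifluoroacetyl member stays the lower member, in the gas phase and in the conductor-like model of acetonitrile.

How often such an estimate holds was counted on some computed cases of the class; for further cases it may hold less often.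

On the same geometries the more reliable ωB97M-V/def2-TZVP gives gas-phase reaction energies of -62.0 kcal/mol for the 4-fluorophenyl member and -66.9 kcal/mol for the trifluoroacetyl member. In acetonitrile, by the same solvent shifts as above, they become -58.0 kcal/mol for the 4-fluorophenyl member and -58.1 kcal/mol for the trifluoroacetyl member, so there the two reaction energies are too close to rank.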